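`C[C:2]1=[N:3][C:5](=O)[C:1](C)=N1`

Four reacting atoms, C2, N3, C5 and C1, form the ring at the saddle point of this step: `C[C:2]1=[N:3][C:5](=O)[C:1](C)=N1>>C[C:2]1([N:3]=[C:5]=O)N=[C:1]1C`. A class here gathers steps in which the same bonds change; in this step a carbon-carbon bond forms, a carbon-carbon bond breaks, a carbon-nitrogen single bond becomes a double bond and a carbon-nitrogen double bond becomes a single bond; its fellow members are steps that start from one molecule, from two public data sets, recomputed here. In the steps of one class the same bonds change and the same ones share an atom; the members have at most 10 non-hydrogen atoms.

The reactant is a neutral five-membered ring of three carbons and two nitrogens, with no hydrogen on any ring atom. C2 bears a methyl group and has a double bond to N3 and a single bond to the ring nitrogen that carries no label. N3 has a single bond to C5, the carbonyl carbon of the ring. C5 has a single bond to C1. C1 bears the second methyl group and has a double bond to the unlabelled nitrogen. The two methyl-bearing carbons, C2 and C1, are separated by that one nitrogen on one side and by N3 and C5 on the other.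

In the step, C2-C1 forms between those two carbons and C5-C1 breaks. C5-N3 rises to a double bond, and C2-N3 drops to a single bond. The product has a new three-membered ring of C2, C1 and the unlabelled nitrogen, with a double bond between that nitrogen and C1. C2 now has four single bonds, to the methyl group, N3, C1 and the ring nitrogen, and N3 and C5 belong to an isocyanate group in which C5 carries double bonds to N3 and to oxygen.

The two barriers told here count from the minimum at the reactant end of the path; in this class one molecule passes through the saddle point; all at B3LYP-D3(BJ)/def2-SVP, geometries and harmonic frequencies too, as an ideal gas at 298.15 K and 1 atm. To reach a free energy of activation the electronic barrier is corrected for zero-point energy, for thermal enthalpy and, through minus the temperature times its change, for entropy. This step's barrier goes from 69.2 kcal/mol in electronic energy to 65.8 kcal/mol in free energy: by -3.4 kcal/mol. Taken alone the entropy term amounts to -1.0 kcal/mol; with one molecule, translation is kept and rotation nearly so, and what changes is vibration. Four in five of 139 counted steps of the class show a correction from -4.0 kcal/mol to -0.6 kcal/mol, median -2.2 kcal/mol; this step's correction lies inside that range. An estimate for a further step of the class: its electronic barrier with 2.2 kcal/mol taken off, give or take 1.8 kcal/mol; at least four counted steps in five bear that out. Here: 67.0 kcal/mol with the median correction, 65.8 kcal/mol by the calculation: 1.2 kcal/mol apart, inside the margin.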